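On the board stands `[CH2:7]=[S+:5][O-:4].Fc1c(F)c(F)c([C:2]#[CH:9])c(F)c1F>>Fc1c(F)c(F)c([C:2]2=[CH:9][O:4][S:5][CH2:7]2)c(F)c1F`, and two bonds have to be made in it, C7-C2 and O4-C9. Nothing is drawn as breaking outright: C7-S5 drops to a single bond, and C2-C9 goes from the triple bond of the alkyne to the double bond of the product.

Let us read the partners slowly. In `[CH2:7]=[S+:5][O-:4]` the methylene carbon C7 and the oxygen O4 are both bonded to the sulfur S5, which carries the formal plus charge, while O4 carries the formal minus charge. In `[CH:9]#[C:2]c1c(F)c(F)c(F)c(F)c1F` the carbon C2 bears the pentafluorophenyl ring, and C9 is the terminal carbon with its hydrogen. We join C7 to C2 and O4 to C9, and the product `Fc1c(F)c(F)c([C:2]2=[CH:9][O:4][S:5][CH2:7]2)c(F)c1F` then holds a five-membered ring of C2, C9, O4, S5 and C7.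

The step drawn here, read from left to right, is a 1,3-dipolar cycloaddition of a sulfine (a thiocarbonyl oxide) to an alkyne.

At the saddle point the reacting atoms form a ring of five atoms. That saddle point and the minima on both sides are optimised at B3LYP-D3(BJ)/def2-SVP, and every other level on our board is a single point on those geometries. What do we want to ask? How far does each level stand from the level of the geometry, how high is the barrier at each, and what does the reaction energy come to?

For this discussion, barriers are counted from the separated molecules; unless something else is named they are given in electronic energy, in the gas phase, at B3LYP-D3(BJ)/def2-SVP.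

We take the shifts ahead of the barriers, and we order the levels by their names.

Beginning with the swap of basis set, set against B3LYP-D3(BJ)/def2-SVP, B3LYP-D3(BJ)/6-31G(d)//B3LYP-D3(BJ)/def2-SVP moves the barrier, counted from the separated molecules, by 0.1 kcal/mol, which counts as about the same, both in electronic energy in the gas phase. Next on the board, set against B3LYP-D3(BJ)/def2-SVP, PBE0-D3(BJ)/def2-SVP//B3LYP-D3(BJ)/def2-SVP moves the barrier, counted from the separated molecules, by 0.6 kcal/mol, which counts as about the same, both in electronic energy in the gas phase. Then the third name: set against B3LYP-D3(BJ)/def2-SVP, M06-2X/6-311+G(d,p)//B3LYP-D3(BJ)/def2-SVP raises the barrier, counted from the separated molecules, by 4.8 kcal/mol, both in electronic energy in the gas phase. For the fourth name, set against B3LYP-D3(BJ)/def2-SVP, ωB97X-D/6-311+G(d,p)//B3LYP-D3(BJ)/def2-SVP raises the barrier, counted from the separated molecules, by 7.4 kcal/mol, both in electronic energy in the gas phase.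

Now the barriers themselves, in that order. The calculation starts us with a 12.1 kcal/mol barrier in electronic energy above the separated molecules at B3LYP-D3(BJ)/def2-SVP in the gas phase. Beside it we write a 12.2 kcal/mol barrier in electronic energy above the separated molecules at B3LYP-D3(BJ)/6-31G(d)//B3LYP-D3(BJ)/def2-SVP in the gas phase. The next line on the board carries an 11.5 kcal/mol barrier in electronic energy above the separated molecules at PBE0-D3(BJ)/def2-SVP//B3LYP-D3(BJ)/def2-SVP in the gas phase. Under that we put a 16.9 kcal/mol barrier in electronic energy above the separated molecules at M06-2X/6-311+G(d,p)//B3LYP-D3(BJ)/def2-SVP in the gas phase. The row closes with a 19.5 kcal/mol barrier in electronic energy above the separated molecules at ωB97X-D/6-311+G(d,p)//B3LYP-D3(BJ)/def2-SVP in the gas phase.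

That leaves the product side of the board: what does the calculation write for `Fc1c(F)c(F)c(C2=COSC2)c(F)c1F` against the two partners? Our row opens with a reaction energy of -66.9 kcal/mol in electronic energy between the separate, relaxed molecules of the two sides at B3LYP-D3(BJ)/def2-SVP in the gas phase. Beside it stands a reaction energy of -66.3 kcal/mol in electronic energy between the separate, relaxed molecules of the two sides at B3LYP-D3(BJ)/6-31G(d)//B3LYP-D3(BJ)/def2-SVP in the gas phase. The next line carries a reaction energy of -74.0 kcal/mol in electronic energy between the separate, relaxed molecules of the two sides at PBE0-D3(BJ)/def2-SVP//B3LYP-D3(BJ)/def2-SVP in the gas phase. Under that we put a reaction energy of -64.0 kcal/mol in electronic energy between the separate, relaxed molecules of the two sides at M06-2X/6-311+G(d,p)//B3LYP-D3(BJ)/def2-SVP in the gas phase. The row closes with a reaction energy of -61.1 kcal/mol in electronic energy between the separate, relaxed molecules of the two sides at ωB97X-D/6-311+G(d,p)//B3LYP-D3(BJ)/def2-SVP in the gas phase. Outside that comparison, ωB97M-V/def2-TZVP, which benchmarks usually find more accurate, gives this step a barrier of 22.7 kcal/mol and a reaction energy of -52.4 kcal/mol on the same geometries.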